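`c1coc(-[c:2]2[n:1][n:8][cH:7][n:10][n:9]2)c1.C[C:6]#[CH:4]>>C[C:6]1=[CH:4][C@H:7]2[N:8]=[N:1][C@:2]1(c1ccco1)[N:9]=[N:10]2`

`Br[c:2]1[n:1][n:8][cH:7][n:10][n:9]1.C[C:6]#[CH:4]>>C[C:6]1=[CH:4][C@H:7]2[N:8]=[N:1][C@:2]1(Br)[N:9]=[N:10]2`

Taken from left to right as drawn, each of the two reactions is a Diels-Alder reaction of an azine with an alkyne.

The single change between the two structures is the group on C2: the 2-furyl member carries a 2-furyl group there, the bromo member a bromine atom. On the left-hand side of each reaction stand two molecules: a six-membered ring of four nitrogen atoms and two carbon atoms, C2 and C7, with hydrogen on C7, and an alkyne with a methyl group on C6 and hydrogen on C4. On the right-hand side stands one bicyclic molecule in which the bridgeheads C2 and C7 are linked by three two-atom bridges, N1-N8, N9-N10 and C6-C4. Both reactions have the same two new bonds, C2-C6 and C7-C4. No pair of atoms bonded on the left-hand side is parted on the right-hand side. C6-C4 is a triple bond on the left and a double bond on the right. N1-N8 and N9-N10 rise to double bonds; C2-N1, C2-N9, C7-N8 and C7-N10 drop to single bonds. The changed group stands on C2 on both sides, directly on an atom whose bonds change; on the right-hand side it shares that bridgehead with the new bond C2-C6.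

A difference of 1.0 kcal/mol or less is too close to call; above that, the lower reaction energy is the more negative or less positive one; a reaction energy is, for both members, the difference between the separate, relaxed molecules of the two sides, left-hand side subtracted from right-hand side; the structures of reactants and products were optimised once, in the gas phase, and both media use them; the level B3LYP-D3(BJ)/def2-SVP and electronic energy are common to the four reaction energies. In the gas phase the reaction energy of the 2-furyl member is -35.5 kcal/mol and that of the bromo member -39.8 kcal/mol, so that the bromo member lies 4.3 kcal/mol lower. In a conductor-like polarizable continuum model of acetonitrile, -31.4 kcal/mol is computed as the reaction energy of the 2-furyl member, -36.7 kcal/mol as that of the bromo member; the two differ by 5.3 kcal/mol, with the bromo member the lower. On paper, the bromo member's reaction forwards and the 2-furyl member's backwards add up to an exchange, whose energy is the bromo member's reaction energy less the 2-furyl member's. As the medium changes, the 2-furyl member's reaction energy shifts by +4.1 kcal/mol, the bromo member's by +3.1 kcal/mol; that takes the difference from -4.3 kcal/mol to -5.3 kcal/mol: a change of 1.0 kcal/mol. The count for this class covers 100 pairs built from 84 reactions: a reaction energy shifts by 3.2 kcal/mol in the median, a difference by 0.4 kcal/mol (sizes only); eight in ten differences change by 0.7 kcal/mol at most; of 82 pairs with a lower member in the gas phase, that member is still the lower in the conductor-like model of acetonitrile in 74, the other one in none, and the call is too close in 8; the pairs counted for the class include this pair. If a further pair from the class is to be judged, the difference in the conductor-like model of acetonitrile can be put equal to the one in the gas phase, a rule that is off by 0.7 kcal/mol or less eight times out of ten; the ranking is kept in 74 of 82 ranked pairs; single reaction energies are shifted at least twice as much, 3.2 kcal/mol against 0.4 kcal/mol in the median; the counts compare one setting with the other and give no verdict on the continuum model. In this pair the difference changes by 1.0 kcal/mol, outside the rule's 0.7 kcal/mol; the ranking is the same both times: the bromo member lies lower in the gas phase and in the conductor-like model of acetonitrile.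

How often such an estimate holds was counted on some computed cases of the class; for further cases it may hold less often.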